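At the reactant end of the path stands a ring of four atoms, three carbons and one nitrogen, with a methoxy group on one carbon and a dimethylamide group on another. The step as drawn is `CO[C:3]1=[N:8][C@@H:7](C(=O)N(C)C)[CH2:2]1>>CO[C:3](/[N:8]=[CH:7]/C(=O)N(C)C)=[CH2:2]`. The step drawn here, read from left to right, is a four-electron ring opening of a 1-azetine.

The labels say which atom is which. C3 carries the methoxy group and is joined to N8 by a double bond. C7 carries the dimethylamide group and one hydrogen, and it is bonded to N8. C2 is the methylene carbon that links C3 to C7.

Now compare the two sides of the arrow. C2-C7 breaks, and the ring is gone. C2-C3 rises to a double bond, which gives a methylene end on C3. N8-C7 rises to a double bond. C3-N8 drops to a single bond. C3 keeps its methoxy group, and C7 keeps its dimethylamide group and its hydrogen. The open chain on the right runs from C2 through C3 and N8 to C7.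

What remains open is how this happens along the path, and two conventions hold from here on. For the energies, barriers are counted from the minimum at the reactant end of the path; unless something else is named they are given in electronic energy, in the gas phase, at B3LYP-D3(BJ)/def2-SVP. For the bonds, the bond orders are of Wiberg's kind, in the IAO basis.

Take C2-C7, the one bond that breaks, and follow it from the reactant end. 4% into the stretch of the path in which the bonds change, the electronic energy at B3LYP-D3(BJ)/def2-SVP in the gas phase stands at 16.4 kcal/mol above the minimum at the reactant end of the path; C2-C7 is 1.72 Å long (bond order 0.92).

How high is the barrier on the way across? The climb comes out as a 37.1 kcal/mol barrier in electronic energy above the minimum at the reactant end of the path at B3LYP-D3(BJ)/def2-SVP in the gas phase. Beside it stands a 42.8 kcal/mol barrier in electronic energy above the minimum at the reactant end of the path at ωB97M-V/def2-TZVP//B3LYP-D3(BJ)/def2-SVP in the gas phase.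

Where on the path does the transition state lie? The transition state lies at 45% of the stretch of the path in which the bonds change. Judged by how far the bond changes have come, the transition state is central.

Which point marks the middle of the change in C2-C7? C2-C7 is half changed at 46% of the stretch of the path in which the bonds change.

In how many stages do the bonds change? Along the path the bonds change in one stage.

The path goes on beyond the saddle point. The bond to look at is again C2-C7. 98% into the stretch of the path in which the bonds change, the electronic energy at B3LYP-D3(BJ)/def2-SVP in the gas phase stands at 21.4 kcal/mol above the minimum at the reactant end of the path; C2-C7 is 2.62 Å long (bond order 0.14).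

The point at 98% of that stretch is not the path's end: its energy stands 15.0 kcal/mol above the minimum at the product end of the path. The calculation gives a reaction energy of 6.4 kcal/mol in electronic energy between the minima at the two ends of the path at B3LYP-D3(BJ)/def2-SVP in the gas phase.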